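Let us look at what is on the board: `C[C:5](C)([C:7]#[CH:9])[O:8][S@@:2](=O)c1cccnc1>>C[C:5](C)=[C:7]=[CH:9][S:2](=O)(c1cccnc1)=[O:8]`. On the left, C5 carries two methyl groups, the alkyne carbon C7 and the oxygen O8. O8 links C5 to the sulfur S2, and S2 also bears another oxygen, doubly bonded, and a pyridine ring. C9 is the alkyne end, with its one hydrogen. On the right, C9 is bonded to S2, and O8 sits on sulfur alone as a doubly bonded oxygen.

The step drawn here, read from left to right, is a [2,3] rearrangement of a propargyl sulfinate to an allenyl sulfone.

Reading the two sides against each other, C9-S2 forms and C5-O8 breaks. C7-C5 rises to a double bond, O8-S2 rises to a double bond, and C9-C7, a triple bond on the left, is drawn double on the right. The saddle point and the minima on both sides are optimised at B3LYP-D3(BJ)/def2-SVP in the gas phase, and at that saddle point the reacting atoms form a ring of five atoms. Every other level we discuss is a single point on those structures. What does each change of level do to the barrier? How high is the barrier at each level? And which sign does the reaction energy carry at each level?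

Unless something else is named, barriers are counted from the reactant at its lowest located minimum and given in electronic energy, in the gas phase, at B3LYP-D3(BJ)/def2-SVP. We take the dispersion term to begin with. At B3LYP-D3(BJ)/def2-SVP, in electronic energy, the D3(BJ) dispersion term lowers the barrier, counted from the reactant at its lowest located minimum, by 1.7 kcal/mol. Two further levels come next. For the first of the pair, from B3LYP-D3(BJ)/def2-SVP to M06-2X/6-31G(d)//B3LYP-D3(BJ)/def2-SVP the barrier, counted from the reactant at its lowest located minimum, rises by 6.0 kcal/mol; both barriers are in electronic energy in the gas phase. For the second, from B3LYP-D3(BJ)/def2-SVP to M06-2X/def2-TZVP//B3LYP-D3(BJ)/def2-SVP the barrier, counted from the reactant at its lowest located minimum, rises by 2.1 kcal/mol; both barriers are in electronic energy in the gas phase. Two levels remain after those. Taking the first of these, from B3LYP-D3(BJ)/def2-SVP to ωB97M-V/def2-TZVP//B3LYP-D3(BJ)/def2-SVP the barrier, counted from the reactant at its lowest located minimum, moves by 0.5 kcal/mol: the two values count as about the same; both barriers are in electronic energy in the gas phase. For the other, from B3LYP-D3(BJ)/def2-SVP to ωB97X-D/def2-SVP//B3LYP-D3(BJ)/def2-SVP the barrier, counted from the reactant at its lowest located minimum, rises by 5.6 kcal/mol; both barriers are in electronic energy in the gas phase.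

Now the barriers themselves, in the same order. Keeping the structures of the saddle point and of the minima on both sides as B3LYP-D3(BJ)/def2-SVP gave them, the barrier in electronic energy above the reactant at its lowest located minimum in the gas phase is 29.9 kcal/mol at B3LYP-D3(BJ)/def2-SVP, 31.6 kcal/mol at B3LYP/def2-SVP, 35.9 kcal/mol at M06-2X/6-31G(d), 32.0 kcal/mol at M06-2X/def2-TZVP, 30.4 kcal/mol at ωB97M-V/def2-TZVP and 35.5 kcal/mol at ωB97X-D/def2-SVP.

We turn to the far end of the path, the product. Here the calculation places a -1.8 kcal/mol reaction energy at B3LYP-D3(BJ)/def2-SVP in the gas phase, in electronic energy, between the reactant and the product, each at its lowest located minimum, with a 1.1 kcal/mol reaction energy at B3LYP/def2-SVP//B3LYP-D3(BJ)/def2-SVP in the gas phase, in electronic energy, between the reactant and the product, each at its lowest located minimum beside it. The next pair brings a -2.1 kcal/mol reaction energy at M06-2X/6-31G(d)//B3LYP-D3(BJ)/def2-SVP in the gas phase, in electronic energy, between the reactant and the product, each at its lowest located minimum and a -10.8 kcal/mol reaction energy at M06-2X/def2-TZVP//B3LYP-D3(BJ)/def2-SVP in the gas phase, in electronic energy, between the reactant and the product, each at its lowest located minimum. The remaining pair closes the board with a -13.1 kcal/mol reaction energy at ωB97M-V/def2-TZVP//B3LYP-D3(BJ)/def2-SVP in the gas phase, in electronic energy, between the reactant and the product, each at its lowest located minimum and a -3.1 kcal/mol reaction energy at ωB97X-D/def2-SVP//B3LYP-D3(BJ)/def2-SVP in the gas phase, in electronic energy, between the reactant and the product, each at its lowest located minimum.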